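`Fc1ccccc1[C:7]#[N+:9][O-:5].C/[CH:2]=[CH:3]/C=O`

Five atoms carry the whole change: C2 and C3 of `C/C=C/C=O`, and C7, N9 and O5 of `[O-][N+]#Cc1ccccc1F`. At the saddle point these reacting atoms form a ring of five atoms, with the aldehyde's carbonyl group s-cis to the reacting C2-C3 double bond.

What do the drawn structures say about the bonds? In `Fc1ccccc1[C:7]#[N+:9][O-:5]` the carbon C7 bears the fluorophenyl group and is triply bonded to N9, which carries a formal positive charge; O5, on N9, carries the negative one. In `C/[CH:2]=[CH:3]/C=O` the carbon C2 bears the methyl group and C3 bears the aldehyde group. C7-C2 forms and O5-C3 forms, so two new bonds appear. C7-N9 drops to a double bond, and C2-C3 drops to a single bond. The result is `C[C@H:2]1[C:7](c2ccccc2F)=[N:9][O:5][C@@H:3]1C=O`, in which neither N9 nor O5 has a formal charge.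

How high is the saddle point above the two molecules, and where does the product lie? A convention comes before any energy: unless something else is named, an energy here is an electronic energy at B3LYP-D3(BJ)/def2-SVP in the gas phase, and a barrier is counted from the separated molecules. The saddle point and the minima on both sides were optimised at B3LYP-D3(BJ)/def2-SVP, and every other level named below is a single point on those structures. At the level of the geometries the calculation finds a barrier of 8.3 kcal/mol in electronic energy above the separated molecules at B3LYP-D3(BJ)/def2-SVP in the gas phase. For the product side it yields a reaction energy of -37.9 kcal/mol in electronic energy between the separate, relaxed molecules of the two sides at B3LYP-D3(BJ)/def2-SVP in the gas phase.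

What does the same functional give when its name lacks the dispersion term? The single points come to a barrier of 17.0 kcal/mol in electronic energy above the separated molecules at B3LYP/def2-SVP//B3LYP-D3(BJ)/def2-SVP in the gas phase. Against the level of the geometries, in electronic energy in the gas phase, the change from B3LYP-D3(BJ)/def2-SVP to B3LYP/def2-SVP//B3LYP-D3(BJ)/def2-SVP raises the barrier, counted from the separated molecules, by 8.7 kcal/mol. The ring closure then has a reaction energy of -29.9 kcal/mol in electronic energy between the separate, relaxed molecules of the two sides at B3LYP/def2-SVP//B3LYP-D3(BJ)/def2-SVP in the gas phase.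

What does the other basis set do with the dispersion term kept? Here the computed value is a barrier of 6.8 kcal/mol in electronic energy above the separated molecules at B3LYP-D3(BJ)/6-31G(d)//B3LYP-D3(BJ)/def2-SVP in the gas phase, and in electronic energy in the gas phase, the change from B3LYP-D3(BJ)/def2-SVP to B3LYP-D3(BJ)/6-31G(d)//B3LYP-D3(BJ)/def2-SVP lowers the barrier, counted from the separated molecules, by 1.4 kcal/mol.

Which numbers belong to the next functional by name? With the basis set of the geometries one obtains a barrier of 11.9 kcal/mol in electronic energy above the separated molecules at ωB97X-D/def2-SVP//B3LYP-D3(BJ)/def2-SVP in the gas phase; in electronic energy in the gas phase, the change from B3LYP-D3(BJ)/def2-SVP to ωB97X-D/def2-SVP//B3LYP-D3(BJ)/def2-SVP raises the barrier, counted from the separated molecules, by 3.6 kcal/mol. With the other basis set the result is a barrier of 13.8 kcal/mol in electronic energy above the separated molecules at ωB97X-D/6-311+G(d,p)//B3LYP-D3(BJ)/def2-SVP in the gas phase, and in electronic energy in the gas phase, the change from B3LYP-D3(BJ)/def2-SVP to ωB97X-D/6-311+G(d,p)//B3LYP-D3(BJ)/def2-SVP raises the barrier, counted from the separated molecules, by 5.5 kcal/mol.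

One level remains to be asked about. Its single points put the step at a barrier of 14.3 kcal/mol in electronic energy above the separated molecules at M06-2X/6-311+G(d,p)//B3LYP-D3(BJ)/def2-SVP in the gas phase. Set against the starting level, in electronic energy in the gas phase, the change from B3LYP-D3(BJ)/def2-SVP to M06-2X/6-311+G(d,p)//B3LYP-D3(BJ)/def2-SVP raises the barrier, counted from the separated molecules, by 6.0 kcal/mol. Outside that comparison, ωB97M-V/def2-TZVP, which benchmarks usually find more accurate, gives this step a reaction energy of -45.1 kcal/mol on the same geometries. ωB97M-V/def2-TZVP also gives this step a barrier of 13.3 kcal/mol, though there it is not clearly the better level.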